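Consider the rearrangement `CC(C)(C)[N+:3](C)([O-:5])[CH:4](C)O>>CC(C)(C)[N:3](C)[O:5][CH:4](C)O`, in which a carbon substituent on an oxidised nitrogen changes its partner within one molecule. How high is the barrier of this step, and how long are the breaking bond C4-N3 and the forming bond C4-O5 at the transition state? The convention for the answer is this: barriers are counted from the reactant as the data set optimised it on its own; unless something else is named they are given in electronic energy, in the gas phase, at B3LYP-D3/TZVP. The saddle point and the energies, at B3LYP-D3/TZVP, come from the RGD1 data set, which assigned the saddle point to this reaction with a trained classifier and reports no path followed from it at a DFT level; ours, on the data set's geometries, are the bond orders and charges, at B3LYP-D3(BJ)/def2-SVP. The data set lists this step in the opposite direction: the side told here as the reactant is the one that it lists as the product, and the barrier told here is counted from the data set's own energies of the saddle point and of that side.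

The solution begins with the drawn structures. In the reactant `C[CH:4](O)[N+:3](C)([O-:5])C(C)(C)C` the nitrogen N3 has four substituents: a tert-butyl group, a methyl group, the oxide oxygen O5 and the carbon C4. N3 carries a formal positive charge and O5 a formal negative one. C4 itself bears a methyl group, a hydroxyl group and one hydrogen. In the product `C[CH:4](O)[O:5][N:3](C)C(C)(C)C` no formal charges are drawn; N3 has three substituents, and C4 is attached to O5. Between the two pictures C4-N3 breaks and C4-O5 forms, while N3 and O5 are bonded to each other on both sides. The three reacting atoms therefore make up a ring of three atoms at the saddle point, with C4 placed between its old and its new partner.

The first question is what such an arrangement costs. The forecaster reasoned that a shift of this closed-shell kind is costly in itself, because the migrating carbon would be only weakly bonded to both partners in the three-centre geometry. It reasoned further that the hydroxyl and methyl groups on C4 would stabilise a cation-like migrating carbon as its bond to nitrogen lengthens, and the forecaster judged this to be the decisive effect on the barrier. The forecaster argued also that loosening this bond should bring some relief at the nitrogen that carries the tert-butyl group. The calculation gives a barrier of 54.1 kcal/mol in electronic energy at B3LYP-D3/TZVP in the gas phase (above the reactant as the data set optimised it on its own). On the height of the barrier: the blind forecast of 31.0 kcal/mol for the barrier in electronic energy at B3LYP-D3/TZVP in the gas phase (above the reactant as the data set optimised it on its own) came out 23.1 kcal/mol too low.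

The second question is how the two sides stand to each other in energy. For this the calculation gives a -16.6 kcal/mol reaction energy in electronic energy at B3LYP-D3/TZVP in the gas phase (between the molecules of the two sides, each as the data set optimised it on its own). The back reaction, from the neutral product to the charge-separated reactant, has a 70.7 kcal/mol reverse barrier in electronic energy at B3LYP-D3/TZVP in the gas phase (above the product as the data set optimised it on its own).

The third question is the geometry of the three-membered ring. The forecaster reasoned that a stabilised migrating carbon should give a transition state with both contacts stretched. It expected the bond to nitrogen to be well past its normal length, and it expected the new bond to oxygen to be long as well. The calculation places C4-N3 at 2.02 Å at the transition state and C4-O5 at 2.04 Å. On the breaking bond: the forecast of 2.10 Å for C4-N3 came out 0.08 Å too long, which counts as a hit. On the forming bond: the forecast of 2.00 Å for C4-O5 came out 0.04 Å too short, which counts as a hit.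

The last question is how much bonding C4 keeps at these distances and where the charge sits. For what follows, the bond orders are of Wiberg's kind, in the IAO basis and the charges are IAO charges, at B3LYP-D3(BJ)/def2-SVP on the data set's geometries. The calculation finds C4-N3 with a bond order of 0.34 at the transition state and C4-O5 with a bond order of 0.31. On how far each has come: C4-N3 has made 59% of its change in bond order, and C4-O5 has made 28% of its change in bond order. On the two changing bonds: C4-N3 is further along than C4-O5 at the transition state. On the position of the saddle point between the two sides: the two forming and breaking bonds have made 44% of their change in bond order on average at the transition state, and this is a central transition state. The three ring atoms carry a charge of 0.30 e on C4 at the transition state, a charge of -0.01 e on N3 and a charge of -0.65 e on O5.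

The answer: a barrier of 54.1 kcal/mol in electronic energy at B3LYP-D3/TZVP in the gas phase (above the reactant as the data set optimised it on its own); C4-N3 at 2.02 Å and C4-O5 at 2.04 Å at the transition state.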